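`CC(C)[C@@H:3](C(=O)N(C)C)[C:5](=O)[N:8]=[N+:2]=[N-:7]`

Both substituents next to the reacting atoms stand on C3, an isopropyl group and a dimethylamide group, in the single reactant of `CC(C)[C@@H:3](C(=O)N(C)C)[C:5](=O)[N:8]=[N+:2]=[N-:7]>>CC(C)[C@@H:3](C(=O)N(C)C)[N:8]=[C:5]=O.[N:2]#[N:7]`. As drawn, from left to right, this step is a Curtius rearrangement.

C3 is a stereocentre: it carries one hydrogen, the isopropyl group, the carbonyl carbon of the dimethylamide group and C5. None of the bonds within these substituents stands among those that change. C5 is a second carbonyl carbon, double-bonded to its oxygen and joined on one side to C3 and on the other to N8. N8 opens an azide chain of three nitrogen atoms, N8, N2 and N7, drawn with a double bond N8-N2 and a double bond N2-N7. N2 carries a formal positive charge and N7 a formal negative charge, and the molecule as a whole is neutral. The reactant is therefore an acyl azide with the azide on C5.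

Two bonds break in this step: C3-C5 and N8-N2. One bond forms: C3-N8. In the same step, C5-N8, a single bond in the reactant, rises to a double bond, and N2-N7 rises to a triple bond. One molecule thus gives two. In the larger product, C3 now bears nitrogen N8 in the place of C5, with its arrangement of substituents drawn unchanged, and C5 has no bond to carbon and bears two double bonds, one to N8 and one to oxygen: an isocyanate group. The smaller product is dinitrogen, neutral, made of N2 and N7.

In this class one molecule passes through the saddle point; level, geometries and harmonic frequencies: B3LYP-D3(BJ)/def2-SVP; an ideal gas, 298.15 K, 1 atm; barriers count from the reactant at its lowest located minimum. Added here are the changes in zero-point energy and thermal enthalpy and the entropy term, which is minus the temperature times the change in entropy. 37.6 kcal/mol in electronic energy, 34.1 kcal/mol in free energy: a correction of -3.5 kcal/mol. The entropy term alone comes to -0.8 kcal/mol: a single molecule keeps its translation and nearly all its rotation on the way to the saddle point. In the 220 reactions counted for this class the median correction is -3.6 kcal/mol, four in five from -4.9 kcal/mol to -3.1 kcal/mol; here it lies inside that range. For a further reaction of the class: its electronic barrier less 3.6 kcal/mol, margin 1.3 kcal/mol: enough in at least four of five counted reactions. For this reaction the median correction gives 34.0 kcal/mol, the computed barrier 34.1 kcal/mol: a gap of 0.1 kcal/mol, inside the margin. With the geometries unchanged, a better level, ωB97M-V/def2-TZVP, gives this step an electronic barrier of 29.8 kcal/mol.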